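Good morning, and before anything else take a good look at the drawing, with its reacting atoms labelled: `CO[C:4]1=[CH:10]C(=O)CCC1.C[C:1](=[O:8])[O:9][OH:3]>>CO[C@:4]12CCCC(=O)[C@H:10]1[O:3]2.C[C:1]([OH:8])=[O:9]`. What sits on those atoms? C4 carries a methoxy group, and it is a ring atom joined by a double bond to C10. C10 carries one hydrogen and is bonded to the ketone carbon of the ring. Now the other molecule. O3 carries H3 and is bonded to O9, and O9 is bonded to C1, which bears a methyl group and the doubly bonded O8.

What has to change on the way to the right-hand side? You can read that off yourself. C4-O3 forms and C10-O3 forms, so O3 bridges the two ring carbons. O3-O9 breaks, O3-H3 breaks, and H3-O8 forms. C4-C10 drops to a single bond, O9-C1 rises to a double bond, and C1-O8 drops to a single bond. The step drawn here, read from left to right, is an epoxidation of an alkene by a peracid (the Prilezhaev reaction).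

So here is today's question. How high is the barrier of this step? And when somebody quotes you that barrier, is it one number, or does it hang on what they chose?

You need a reference before you can say anything. For this case we fix the setting, unless another is named: electronic energy, ωB97M-V/def2-TZVP//B3LYP-D3(BJ)/def2-SVP, the gas phase, with a barrier measured from the separated molecules. The calculation gives a barrier of 21.8 kcal/mol above the separated molecules, in electronic energy at ωB97M-V/def2-TZVP//B3LYP-D3(BJ)/def2-SVP in the gas phase.

Does the method matter? Keep the structures exactly as they are and change only the way the energy is worked out. Level after level on the same structures (the saddle point and the minima on both sides, from B3LYP-D3(BJ)/def2-SVP), the barrier in electronic energy above the separated molecules in the gas phase reads 8.8 kcal/mol at B3LYP-D3(BJ)/def2-SVP, 23.4 kcal/mol at M06-2X/6-311+G(d,p), 18.5 kcal/mol at ωB97X-D/6-311+G(d,p) and 21.8 kcal/mol at ωB97M-V/def2-TZVP. And what is each shift, set against the level that produced the geometries? In electronic energy in the gas phase, the change from B3LYP-D3(BJ)/def2-SVP to M06-2X/6-311+G(d,p)//B3LYP-D3(BJ)/def2-SVP raises the barrier, counted from the separated molecules, by 14.6 kcal/mol. Likewise, in electronic energy in the gas phase, the change from B3LYP-D3(BJ)/def2-SVP to ωB97X-D/6-311+G(d,p)//B3LYP-D3(BJ)/def2-SVP raises the barrier, counted from the separated molecules, by 9.7 kcal/mol.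

What if you surround the molecules with a continuum? You have two solvents here, each with two models. The barrier, counted from the separated molecules, moves by 0.2 kcal/mol on the way from the gas phase into a conductor-like polarizable continuum model of acetonitrile, at B3LYP-D3(BJ)/def2-SVP, in electronic energy: the two values count as about the same. With the second model of that solvent, the barrier, counted from the separated molecules, moves by 0.8 kcal/mol on the way from the gas phase into the SMD (solvation model based on density) continuum model of acetonitrile, at B3LYP-D3(BJ)/def2-SVP, in electronic energy: the two values count as about the same. Now the other solvent: the barrier, counted from the separated molecules, moves by 0.0 kcal/mol on the way from the gas phase into a conductor-like polarizable continuum model of toluene, at B3LYP-D3(BJ)/def2-SVP, in electronic energy: the two values count as about the same. And with its second model, the barrier, counted from the separated molecules, rises by 1.3 kcal/mol on the way from the gas phase into the SMD (solvation model based on density) continuum model of toluene, at B3LYP-D3(BJ)/def2-SVP, in electronic energy.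

Where does the step lead? The step has a -43.8 kcal/mol reaction energy between the minima at the two ends of the path, in electronic energy at B3LYP-D3(BJ)/def2-SVP in the gas phase. The path closes with a -45.5 kcal/mol reaction energy between the minima at the two ends of the path, in electronic energy at ωB97M-V/def2-TZVP//B3LYP-D3(BJ)/def2-SVP in the gas phase.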